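`C[C:3](C)=[CH:1][N:7]=[CH2:2]`

Let us draw the ring in which the bonds change: C3, C1, N7 and C2, four atoms, and at the saddle point these four reacting atoms form the ring. We start from the open chain `C[C:3](C)=[CH:1][N:7]=[CH2:2]`. C3 carries two methyl groups and is drawn with a double bond to C1. C1 is singly bonded to N7, and N7 holds the terminal methylene C2 by a double bond. The product is `C[C:3]1(C)[CH2:2][N:7]=[CH:1]1`.

What has to happen on the way? The two ends of the chain meet, and C3-C2 forms. C3-C1 drops to a single bond. C1-N7 rises to a double bond. C2-N7 drops to a single bond. One new bond, three bonds that change their order, and the methyl groups stay on C3 throughout.

Now we need an energy, and before any number goes on the board we fix our convention: barriers are counted from the minimum at the reactant end of the path; unless something else is named they are given in electronic energy, in the gas phase, at B3LYP-D3(BJ)/def2-SVP. The saddle point and the minima on both sides of it were optimised at that level, and every other level is a single point on those structures.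

Our questions are these. How high is the climb at the level of the optimisation? What does the same climb come to once the dispersion term is left out, and what at the third level? And how much does the number move from one level to the next?

For the climb to the saddle point, the calculation gives that the barrier in electronic energy above the minimum at the reactant end of the path in the gas phase, always with the saddle point and the minima on both sides as optimised at B3LYP-D3(BJ)/def2-SVP, comes to 43.6 kcal/mol at B3LYP-D3(BJ)/def2-SVP, 44.0 kcal/mol at B3LYP/def2-SVP and 42.8 kcal/mol at ωB97M-V/def2-TZVP.

The reaction energies get their own corner of the board. At the level of the optimisation the calculation gives a 7.3 kcal/mol reaction energy in electronic energy between the minima at the two ends of the path at B3LYP-D3(BJ)/def2-SVP in the gas phase. Next to it we write a 7.5 kcal/mol reaction energy in electronic energy between the minima at the two ends of the path at B3LYP/def2-SVP//B3LYP-D3(BJ)/def2-SVP in the gas phase. The third entry is a 2.6 kcal/mol reaction energy in electronic energy between the minima at the two ends of the path at ωB97M-V/def2-TZVP//B3LYP-D3(BJ)/def2-SVP in the gas phase.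

Then we come to the shifts of the barrier, in the same order of levels. As for the dispersion term, at B3LYP-D3(BJ)/def2-SVP, in electronic energy, the D3(BJ) dispersion term moves the barrier, counted from the minimum at the reactant end of the path, by 0.4 kcal/mol, which counts as about the same. As for the third level, in electronic energy in the gas phase, the change from B3LYP-D3(BJ)/def2-SVP to ωB97M-V/def2-TZVP//B3LYP-D3(BJ)/def2-SVP moves the barrier, counted from the minimum at the reactant end of the path, by 0.8 kcal/mol, which counts as about the same.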